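Before any energy, what can be read from `CC(C)C[CH:3]=[CH2:7].FC(F)(F)[C:5](=[O:6])[O:1][OH:9]>>CC(C)C[C@H:3]1[CH2:7][O:9]1.FC(F)(F)[C:5]([OH:6])=[O:1]`? C3 carries one hydrogen and an isobutyl chain, and C7 is a methylene end. In the other reactant, O9 holds H9 and is bonded to O1. O1 is bonded to C5, the carbon that also bears O6 and the trifluoromethyl group.

What has to change? O9 ends up bonded to C3 and to C7 in a three-membered ring, so C7-O9 and C3-O9 form, and C7-C3 drops to a single bond. O9-O1 breaks. O9-H9 breaks and H9-O6 forms. O1-C5 rises to a double bond, and C5-O6 drops to a single bond.

As drawn, from left to right, this step is an epoxidation of an alkene by a peracid (the Prilezhaev reaction).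

The saddle point and the minima on both sides were optimised at B3LYP-D3(BJ)/def2-SVP, and every other level in this text is a single point on those geometries. What, then, has to be known about a barrier taken from these structures? Which way does each change of level shift it, and by how much? And what does the barrier read at each level?

Unless something else is named, an energy here is an electronic energy at B3LYP-D3(BJ)/def2-SVP in the gas phase and a barrier is counted from the separated molecules.

Which shift belongs to the level that differs from the geometry's own in its basis set alone? From B3LYP-D3(BJ)/def2-SVP to B3LYP-D3(BJ)/def2-TZVP//B3LYP-D3(BJ)/def2-SVP the barrier, counted from the separated molecules, rises by 1.6 kcal/mol; both barriers are in electronic energy in the gas phase. And with another functional at that same basis set? From B3LYP-D3(BJ)/def2-SVP to PBE0-D3(BJ)/def2-TZVP//B3LYP-D3(BJ)/def2-SVP the barrier, counted from the separated molecules, rises by 5.5 kcal/mol; both barriers are in electronic energy in the gas phase. Two levels remain, each with a functional and a basis set of its own. From B3LYP-D3(BJ)/def2-SVP to ωB97X-D/6-311+G(d,p)//B3LYP-D3(BJ)/def2-SVP the barrier, counted from the separated molecules, rises by 7.5 kcal/mol; both barriers are in electronic energy in the gas phase. From B3LYP-D3(BJ)/def2-SVP to M06-2X/6-31G(d)//B3LYP-D3(BJ)/def2-SVP the barrier, counted from the separated molecules, rises by 12.5 kcal/mol; both barriers are in electronic energy in the gas phase.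

Those are differences, so what are the barriers themselves? The geometry's own level gives the step a barrier of 5.2 kcal/mol at B3LYP-D3(BJ)/def2-SVP in the gas phase, in electronic energy, above the separated molecules. The first single point assigns the same saddle point a barrier of 6.8 kcal/mol at B3LYP-D3(BJ)/def2-TZVP//B3LYP-D3(BJ)/def2-SVP in the gas phase, in electronic energy, above the separated molecules. Next in the order comes a barrier of 10.7 kcal/mol at PBE0-D3(BJ)/def2-TZVP//B3LYP-D3(BJ)/def2-SVP in the gas phase, in electronic energy, above the separated molecules. The third single point brings a barrier of 12.7 kcal/mol at ωB97X-D/6-311+G(d,p)//B3LYP-D3(BJ)/def2-SVP in the gas phase, in electronic energy, above the separated molecules. The series closes with a barrier of 17.7 kcal/mol at M06-2X/6-31G(d)//B3LYP-D3(BJ)/def2-SVP in the gas phase, in electronic energy, above the separated molecules.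

One question is left: what lies between the two sides of the step, level by level? The geometry's own level assigns the step a -51.8 kcal/mol reaction energy at B3LYP-D3(BJ)/def2-SVP in the gas phase, in electronic energy, between the separate, relaxed molecules of the two sides. The first single point gives a -48.9 kcal/mol reaction energy at B3LYP-D3(BJ)/def2-TZVP//B3LYP-D3(BJ)/def2-SVP in the gas phase, in electronic energy, between the separate, relaxed molecules of the two sides. Next in the order comes a -54.2 kcal/mol reaction energy at PBE0-D3(BJ)/def2-TZVP//B3LYP-D3(BJ)/def2-SVP in the gas phase, in electronic energy, between the separate, relaxed molecules of the two sides. The third single point brings a -56.0 kcal/mol reaction energy at ωB97X-D/6-311+G(d,p)//B3LYP-D3(BJ)/def2-SVP in the gas phase, in electronic energy, between the separate, relaxed molecules of the two sides. The series closes with a -57.7 kcal/mol reaction energy at M06-2X/6-31G(d)//B3LYP-D3(BJ)/def2-SVP in the gas phase, in electronic energy, between the separate, relaxed molecules of the two sides.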